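I look at the drawing before anything else. Here is the tert-butyl member: `CO/[C:6](=[N:7]\C)[N-:8][N+:9]#[C:2]C(C)(C)C>>CO[c:6]1[n:7](C)[c:2](C(C)(C)C)[n:9][n:8]1`. C6 carries a methoxy group. N7 carries a methyl group and is drawn double-bonded to C6. N8 bears the negative formal charge and N9 the positive one. N9 is triple-bonded to C2, and C2 carries the tert-butyl group.

Now I trace the chain. It runs C2, N9, N8, C6, N7. C2 and N7 are its two ends, so a ring can close. One bond forms as drawn: C2-N7. None breaks as drawn. The product `COc1nnc(C(C)(C)C)n1C` has a five-membered ring of three nitrogens and two carbons, and it carries no formal charges. The methoxy group and the methyl group stay on the atoms that held them.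

Next I compare members. Take the methoxymethyl member, `C/[N:7]=[C:6](/[N-:8][N+:9]#[C:2]COC)OC`. The chain is the same and only the group on C2 is different. All twelve members are built this way. The group that varies stands directly on one end of the new bond, and N9 is the other neighbour of C2.

I sort the twelve by the atom that joins the group to C2. Five join through a saturated carbon. In the tert-butyl group that carbon bears three methyl groups. In the cyclopentyl group it belongs to a saturated ring. Propyl, methoxymethyl and (methoxycarbonyl)methyl each join through a methylene. In the last two, an oxygen or an ester group stands one carbon away from C2.

Seven join through a carbon of an unsaturated ring. Five of these rings are benzene rings: phenyl, the three fluorophenyl members, and 4-(trifluoromethyl)phenyl. The fluorophenyl members differ only in the place of the fluorine. Two rings are furan rings. In the 2-furyl member the ring oxygen stands beside the joining carbon. In the 3-furyl member one carbon lies between them.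

I have three questions now. How high is the barrier to closing the ring? How far apart do the members lie? What else changes along with it?

I need energies, and I fix the convention: unless something else is named, an energy here is an electronic energy at ωB97M-V/def2-TZVP on geometries from B3LYP-D3(BJ)/def2-SVP in the gas phase and a barrier is counted from the minimum at the reactant end of the path.

I go through the members in pairs. I start with a group of pure carbon and one holding an oxygen: the barrier in electronic energy above the minimum at the reactant end of the path at ωB97M-V/def2-TZVP//B3LYP-D3(BJ)/def2-SVP in the gas phase for the methoxymethyl member, 4.3 kcal/mol, is higher than that for the tert-butyl member, 3.2 kcal/mol. Next I take a saturated chain and a fluorinated ring: the barrier in electronic energy above the minimum at the reactant end of the path at ωB97M-V/def2-TZVP//B3LYP-D3(BJ)/def2-SVP in the gas phase for the propyl member, 5.3 kcal/mol, and that for the 3-fluorophenyl member, 4.6 kcal/mol, are about the same. Then I set a fluorine beside the joining carbon against a ring oxygen beside it: the barrier in electronic energy above the minimum at the reactant end of the path at ωB97M-V/def2-TZVP//B3LYP-D3(BJ)/def2-SVP in the gas phase for the 2-furyl member, 3.5 kcal/mol, is lower than that for the 2-fluorophenyl member, 5.0 kcal/mol. Now the ester group meets the trifluoromethyl group: the barrier in electronic energy above the minimum at the reactant end of the path at ωB97M-V/def2-TZVP//B3LYP-D3(BJ)/def2-SVP in the gas phase for the 4-(trifluoromethyl)phenyl member, 4.6 kcal/mol, is higher than that for the (methoxycarbonyl)methyl member, 3.3 kcal/mol. The plain benzene ring meets the saturated ring: the barrier in electronic energy above the minimum at the reactant end of the path at ωB97M-V/def2-TZVP//B3LYP-D3(BJ)/def2-SVP in the gas phase for the phenyl member, 4.9 kcal/mol, and that for the cyclopentyl member, 4.2 kcal/mol, are about the same. That leaves one pair: the barrier in electronic energy above the minimum at the reactant end of the path at ωB97M-V/def2-TZVP//B3LYP-D3(BJ)/def2-SVP in the gas phase for the 3-furyl member, 3.9 kcal/mol, and that for the 4-fluorophenyl member, 4.7 kcal/mol, are about the same. Across all twelve I count a range of 2.1 kcal/mol between the lowest and the highest value of the barrier in electronic energy above the minimum at the reactant end of the path at ωB97M-V/def2-TZVP//B3LYP-D3(BJ)/def2-SVP in the gas phase in the series.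

Where does the saddle point lie on the path? Before I go on, I note that the charges are IAO charges and the bond orders are of Wiberg's kind, in the IAO basis, at B3LYP-D3(BJ)/def2-SVP. I commit to this first: the transition state is early in all twelve members.

One atom takes the new bond and also holds the varied group. That atom is C2, and I read its charge member by member, in my groups. The saturated groups of pure carbon show a charge of 0.14 e on C2 at the transition state of the tert-butyl member, a charge of 0.14 e on C2 at the transition state of the propyl member and a charge of 0.15 e on C2 at the transition state of the cyclopentyl member. The two saturated groups with oxygen show a charge of 0.09 e on C2 at the transition state of the methoxymethyl member and a charge of 0.11 e on C2 at the transition state of the (methoxycarbonyl)methyl member. Three benzene rings come next, with a charge of 0.16 e on C2 at the transition state of the phenyl member, a charge of 0.16 e on C2 at the transition state of the 2-fluorophenyl member and a charge of 0.16 e on C2 at the transition state of the 3-fluorophenyl member. The other two benzene rings show a charge of 0.16 e on C2 at the transition state of the 4-fluorophenyl member and a charge of 0.15 e on C2 at the transition state of the 4-(trifluoromethyl)phenyl member. The furan rings show a charge of 0.07 e on C2 at the transition state of the 2-furyl member and a charge of 0.10 e on C2 at the transition state of the 3-furyl member.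

Does the charge on C2 at the transition state go along with the barrier?

Among the twelve members, in fourteen of the fifteen pairs that differ in both, the lower barrier in electronic energy above the minimum at the reactant end of the path at ωB97M-V/def2-TZVP//B3LYP-D3(BJ)/def2-SVP in the gas phase goes with the less positive charge on C2 at the transition state, in the other one with the more positive; in seven further pairs the barrier differs though that charge does not.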